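Start with what sits on each reacting atom. One partner, `C[C:7]#[N+:2][CH2-:9]`, is a short chain that runs from C7 through N2 to C9. C7 carries a methyl group and a triple bond to N2. N2 carries the positive charge. C9 is a methylene end with two hydrogens and the negative charge. The two ends of this chain differ, then: a methyl group on C7, two hydrogens on C9.

The other partner, `FC(F)(F)[C:6]1=[CH:8]CCC1`, is a five-membered carbon ring with one double bond. That double bond joins C6 and C8. On C6 sit the trifluoromethyl group and a ring methylene, and on C8 sit one hydrogen and a ring methylene. The two ends of this double bond differ too: one has the trifluoromethyl group where the other has a hydrogen.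

The step as drawn is `C[C:7]#[N+:2][CH2-:9].FC(F)(F)[C:6]1=[CH:8]CCC1>>C[C:7]1=[N:2][CH2:9][C@@:6]2(C(F)(F)F)CCC[C@@H:8]12`.

As drawn, from left to right, this step is a 1,3-dipolar cycloaddition of a nitrile ylide to an alkene.

Two bonds form, C7-C8 and C9-C6, and the drawing fixes which end meets which: the carbon with the methyl group goes to the carbon with the hydrogen, and the methylene end goes to the carbon with the trifluoromethyl group. C8-C6 drops to a single bond, and C7-N2 drops to a double bond. The product as drawn has two five-membered rings that share one bond. In it, C8 keeps its hydrogen and stands between C7 and C6, while C6 now has four carbon neighbours. C6 and C8 are both stereocentres in the drawing.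

Now for the numbers. Here the level is B3LYP-D3(BJ)/def2-SVP in the gas phase, energies are told in electronic energy and a barrier is measured from the complex of the two partners, save where something else is named. The bond orders are of Wiberg's kind, in the IAO basis.

In the calculation, the two distances to watch are C7-C8 and C9-C6: 3% into the stretch of the path in which the bonds change, the electronic energy at B3LYP-D3(BJ)/def2-SVP in the gas phase stands at 3.1 kcal/mol above the complex of the two partners; C7-C8 is 2.74 Å long (bond order 0.07), C9-C6 is 3.03 Å long (0.04).

Where does the transition state lie? The transition state is reached at 38% of the stretch of the path in which the bonds change.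

How long are C7-C8 and C9-C6 there? 38% into the stretch of the path in which the bonds change, the electronic energy at B3LYP-D3(BJ)/def2-SVP in the gas phase stands at 6.0 kcal/mol above the complex of the two partners; C7-C8 is 2.41 Å long (bond order 0.23), C9-C6 is 2.62 Å long (0.17).

How high is the barrier? The calculation gives a 6.0 kcal/mol barrier in electronic energy above the complex of the two partners at B3LYP-D3(BJ)/def2-SVP in the gas phase. Next to it stands a 7.7 kcal/mol barrier in electronic energy above the complex of the two partners at ωB97M-V/def2-TZVP//B3LYP-D3(BJ)/def2-SVP in the gas phase.

How far have the two forming bonds come at the transition state? Early or late is judged here by the bond orders: on average the two forming bonds have come 21% of their way at the transition state (early under 40%, late over 60%), which makes it early; the place on the way, in per cent of the stretch, is a second measure. The path runs in one stage.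

Back to C7-C8 and C9-C6 once more: 99% into the stretch of the path in which the bonds change, the electronic energy at B3LYP-D3(BJ)/def2-SVP in the gas phase stands at 51.9 kcal/mol below the complex of the two partners; C7-C8 is 1.66 Å long (bond order 0.93), C9-C6 is 1.71 Å long (0.90).

At 99% of that stretch the path is not yet at its end: the energy there lies 16.7 kcal/mol above the minimum at the product end of the path. The step comes with a reaction energy that comes to -68.6 kcal/mol in electronic energy between the minima at the two ends of the path at B3LYP-D3(BJ)/def2-SVP in the gas phase. For steps of this kind the more reliable ωB97M-V/def2-TZVP puts the reaction energy about 8 kcal/mol lower than B3LYP-D3(BJ)/def2-SVP does, which would make it about -77 kcal/mol for this step.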